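`N#C[C:6]1(C#N)[CH2:5][N:3]1c1ccc(F)cc1`

The bonds we have to deal with are C6-C5 and N3-C5, and we write them down in the step as drawn: `N#C[C:6]1(C#N)[CH2:5][N:3]1c1ccc(F)cc1>>N#C[C-:6](C#N)[N+:3](c1ccc(F)cc1)=[CH2:5]`. Reading from left to right, C6-C5 breaks and N3-C5 rises to a double bond. As drawn, from left to right, this step is a ring opening of an aziridine to an azomethine ylide.

Let us walk round the left-hand structure slowly. It holds a three-membered ring. The ring atoms are N3, C5 and C6, so each of them is bonded to the other two. C6 carries two cyano groups, C5 is a methylene end, and N3 carries a fluorophenyl group, with the fluorine para to the nitrogen. Now the right-hand structure. The three-membered ring is gone. N3 stays bonded to C6 and to the fluorophenyl group, and it carries a formal plus charge. C6 keeps both cyano groups and carries a formal minus charge. C5 is now bonded to N3 alone among the heavy atoms. Neither the cyano groups nor the fluorophenyl ring hold a bond on our list.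

What is open? How high is the barrier on the way from the left-hand structure to the right-hand one? Where along the stretch in which the bonds change does the transition state lie? And does the path run in a single stage, or is there a stopping place on the way?

Let us agree on terms. Barriers are counted from the minimum at the reactant end of the path; unless something else is named they are given in electronic energy, in the gas phase, at B3LYP-D3(BJ)/def2-SVP. Also, by bond order is meant the Wiberg bond order in the IAO basis.

Near the start of the stretch we look at the ring bond C6-C5 and at the energy. 1% into the stretch of the path in which the bonds change, the electronic energy at B3LYP-D3(BJ)/def2-SVP in the gas phase stands at 8.5 kcal/mol above the minimum at the reactant end of the path; C6-C5 is 1.59 Å long (bond order 0.87). Let us keep that length and that bond order on the board.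

Where, then, does the saddle point of this path stand? The transition state lies at 64% of the stretch of the path in which the bonds change, and judged by how far the bond changes have come, the transition state is central. And where along the stretch does the breaking bond reach its midpoint? C6-C5 is half changed at 58% of the stretch of the path in which the bonds change.

How high is the saddle point? The calculation gives a 24.4 kcal/mol barrier in electronic energy above the minimum at the reactant end of the path at B3LYP-D3(BJ)/def2-SVP in the gas phase. Right beside it goes a 32.4 kcal/mol barrier in electronic energy above the minimum at the reactant end of the path at ωB97M-V/def2-TZVP//B3LYP-D3(BJ)/def2-SVP in the gas phase.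

Is there a stopping place anywhere along the way? The path has a single stage.

Now we go on beyond the saddle point and look again at the ring bond. How long is C6-C5 on the far side, and what bond order does it still carry? 76% into the stretch of the path in which the bonds change, the electronic energy at B3LYP-D3(BJ)/def2-SVP in the gas phase stands at 23.6 kcal/mol above the minimum at the reactant end of the path; C6-C5 is 2.07 Å long (bond order 0.42). The point at 76% of that stretch is not the path's end: its energy stands 25.3 kcal/mol above the minimum at the product end of the path. The calculation has a reaction energy in electronic energy between the minima at the two ends of the path at B3LYP-D3(BJ)/def2-SVP in the gas phase that comes to -1.7 kcal/mol. B3LYP-D3(BJ)/def2-SVP puts this step's reaction energy too low: on the same geometries ωB97M-V/def2-TZVP gives +6.4 kcal/mol. In electronic energy the step is therefore uphill, not downhill.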